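Two bonds have to be made in `O=C(C(F)(F)F)[C:5](COC/[CH:9]=[CH:3]/[CH:1]=[CH2:8])=[CH2:2]>>O=C(C(F)(F)F)[C@@:5]12COC[C@@H:9]1[CH:3]=[CH:1][CH2:8][CH2:2]2`: C8-C2 and C9-C5. The drawn double bonds C8-C1, C3-C9 and C2-C5 each drop to a single bond, and C1-C3 rises to a double bond.

The step drawn here, read from left to right, is an intramolecular Diels-Alder reaction.

What does the product look like? As drawn, a six-membered carbon ring runs through C5, C2, C8, C1, C3 and C9. C5 and C9 also belong to a five-membered ring that holds the ether oxygen, and C5 keeps its trifluoroacetyl group.

Which structures carry the energies? The saddle point and the minima on both sides were optimised at B3LYP-D3(BJ)/def2-SVP, and every other level here is a single point on those structures. At the saddle point the ring fusion is cis, and the carbonyl group on C5 is s-cis, its oxygen on the same side of its bond to C5 as the double bond C2-C5.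

How high is the saddle point, and how far does that number differ from level to level? The level is B3LYP-D3(BJ)/def2-SVP in the gas phase and the energies are given in electronic energy, unless something else is named; a barrier is counted from the reactant at its lowest located minimum. The calculation finds a barrier in electronic energy above the reactant at its lowest located minimum at B3LYP-D3(BJ)/def2-SVP in the gas phase that comes to 16.6 kcal/mol. For the two sides it has a reaction energy in electronic energy between the separate, relaxed molecules of the two sides at B3LYP-D3(BJ)/def2-SVP in the gas phase that comes to -34.1 kcal/mol.

What do other basis sets give with the same functional? One single point yields a barrier in electronic energy above the reactant at its lowest located minimum at B3LYP-D3(BJ)/6-31G(d)//B3LYP-D3(BJ)/def2-SVP in the gas phase that comes to 15.6 kcal/mol. Its counterpart for the two sides is a reaction energy in electronic energy between the separate, relaxed molecules of the two sides at B3LYP-D3(BJ)/6-31G(d)//B3LYP-D3(BJ)/def2-SVP in the gas phase that comes to -34.3 kcal/mol.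

The triple-zeta basis set comes next, with a barrier in electronic energy above the reactant at its lowest located minimum at B3LYP-D3(BJ)/def2-TZVP//B3LYP-D3(BJ)/def2-SVP in the gas phase that comes to 20.7 kcal/mol. Going from B3LYP-D3(BJ)/def2-SVP to B3LYP-D3(BJ)/def2-TZVP//B3LYP-D3(BJ)/def2-SVP, in electronic energy in the gas phase, raises the barrier, counted from the reactant at its lowest located minimum, by 4.1 kcal/mol. Between reactant and product stands a reaction energy in electronic energy between the separate, relaxed molecules of the two sides at B3LYP-D3(BJ)/def2-TZVP//B3LYP-D3(BJ)/def2-SVP in the gas phase that comes to -26.8 kcal/mol.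

What happens when the functional changes and the basis set stays? Computed on the same structures, the answer is a barrier in electronic energy above the reactant at its lowest located minimum at PBE0-D3(BJ)/def2-SVP//B3LYP-D3(BJ)/def2-SVP in the gas phase that comes to 15.0 kcal/mol. Going from B3LYP-D3(BJ)/def2-SVP to PBE0-D3(BJ)/def2-SVP//B3LYP-D3(BJ)/def2-SVP, in electronic energy in the gas phase, lowers the barrier, counted from the reactant at its lowest located minimum, by 1.7 kcal/mol. The two sides are separated by a reaction energy in electronic energy between the separate, relaxed molecules of the two sides at PBE0-D3(BJ)/def2-SVP//B3LYP-D3(BJ)/def2-SVP in the gas phase that comes to -44.8 kcal/mol.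

A third functional remains, and it comes with two basis sets. The first single point shows a barrier in electronic energy above the reactant at its lowest located minimum at ωB97X-D/def2-SVP//B3LYP-D3(BJ)/def2-SVP in the gas phase that comes to 20.5 kcal/mol. Going from B3LYP-D3(BJ)/def2-SVP to ωB97X-D/def2-SVP//B3LYP-D3(BJ)/def2-SVP, in electronic energy in the gas phase, raises the barrier, counted from the reactant at its lowest located minimum, by 3.9 kcal/mol. Reactant and product stand apart by a reaction energy in electronic energy between the separate, relaxed molecules of the two sides at ωB97X-D/def2-SVP//B3LYP-D3(BJ)/def2-SVP in the gas phase that comes to -43.4 kcal/mol.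

And with the triple-zeta basis set? This last single point shows a barrier in electronic energy above the reactant at its lowest located minimum at ωB97X-D/def2-TZVP//B3LYP-D3(BJ)/def2-SVP in the gas phase that comes to 24.5 kcal/mol. Going from B3LYP-D3(BJ)/def2-SVP to ωB97X-D/def2-TZVP//B3LYP-D3(BJ)/def2-SVP, in electronic energy in the gas phase, raises the barrier, counted from the reactant at its lowest located minimum, by 7.9 kcal/mol. For the two sides there is a reaction energy in electronic energy between the separate, relaxed molecules of the two sides at ωB97X-D/def2-TZVP//B3LYP-D3(BJ)/def2-SVP in the gas phase that comes to -36.4 kcal/mol.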